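Look at the groups around the reacting atoms in `FC(F)(F)[CH2:7]/[C:4](F)=[CH:5]\[CH:3]=[CH:11]/[CH:2]=[CH2:8]>>FC(F)(F)\[CH:7]=[C:4](F)/[CH:5]=[CH:3]\[CH:11]=[CH:2]/[CH3:8]`. You can see that C7 carries the trifluoromethyl group and the hydrogen H7, that its neighbour C4 carries a fluorine, and that C8 at the far end of the chain is a bare methylene end.

Which bonds must change? H7-C7 breaks and H7-C8 forms. C7-C4, C5-C3 and C11-C2 each rise to a double bond, while C4-C5, C3-C11 and C2-C8 each drop to a single bond.

The step drawn here, read from left to right, is a [1,7]-sigmatropic hydrogen shift.

What could you say before any calculation? The forecaster expected a helically twisted chain to give this shift a lower barrier than shorter shifts. The forecaster reasoned that the trifluoromethyl group would stiffen the H7-C7 bond. It reasoned that the fluorine would make C4 less willing to take on partial radical or anionic character. The forecaster concluded that the barrier should lie above that of the bare hydrocarbon.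

For the reaction energy, the forecaster reasoned that both sides would keep a conjugated triene. It expected a terminal methylene to give way to an internal methyl-substituted double bond and thought that a more substituted double bond should be more stable. The forecaster concluded that the step should run downhill.

Now, how high is the climb? Unless something else is named, an energy here is an electronic energy at ωB97M-V/def2-TZVP on geometries from B3LYP-D3(BJ)/def2-SVP in the gas phase, and a barrier is counted from the reactant at its lowest located minimum. The calculation gives a barrier of 33.8 kcal/mol in electronic energy above the reactant at its lowest located minimum at ωB97M-V/def2-TZVP//B3LYP-D3(BJ)/def2-SVP in the gas phase. The blind forecast of 27.0 kcal/mol for the barrier in electronic energy above the reactant at its lowest located minimum at ωB97M-V/def2-TZVP//B3LYP-D3(BJ)/def2-SVP in the gas phase lies 6.8 kcal/mol under the calculated value.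

Now walk through the kinds of energy. The next entry is a barrier of 31.0 kcal/mol in electronic energy with zero-point energy above the reactant at its lowest located minimum at ωB97M-V/def2-TZVP//B3LYP-D3(BJ)/def2-SVP in the gas phase. What about enthalpy? There you find a barrier of 30.1 kcal/mol in enthalpy above the reactant at its lowest located minimum at ωB97M-V/def2-TZVP//B3LYP-D3(BJ)/def2-SVP in the gas phase. And free energy? Here you meet a barrier of 33.0 kcal/mol in free energy (harmonic, 1 atm) above the reactant at its lowest located minimum at ωB97M-V/def2-TZVP//B3LYP-D3(BJ)/def2-SVP in the gas phase. Its companion at the other standard state is a barrier of 33.0 kcal/mol in free energy (harmonic, 1 M) above the reactant at its lowest located minimum at ωB97M-V/def2-TZVP//B3LYP-D3(BJ)/def2-SVP in the gas phase.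

The treatment of low modes after Grimme gives each vibration an entropy between that of a harmonic oscillator and that of a free rotor, closer to the rotor the softer the vibration, while zero-point energy and enthalpy stay harmonic. With this treatment you reach a barrier of 32.3 kcal/mol in free energy (low modes after Grimme, 1 atm) above the reactant at its lowest located minimum at ωB97M-V/def2-TZVP//B3LYP-D3(BJ)/def2-SVP in the gas phase. At the other standard state it reads as a barrier of 32.3 kcal/mol in free energy (low modes after Grimme, 1 M) above the reactant at its lowest located minimum at ωB97M-V/def2-TZVP//B3LYP-D3(BJ)/def2-SVP in the gas phase.

From where else can you count? The minimum at the reactant end of the path is a starting point of its own, and from it you have a barrier of 27.1 kcal/mol in electronic energy above the minimum at the reactant end of the path at ωB97M-V/def2-TZVP//B3LYP-D3(BJ)/def2-SVP in the gas phase.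

Where does the step lead? The path has a reaction energy in electronic energy between the minima at the two ends of the path at ωB97M-V/def2-TZVP//B3LYP-D3(BJ)/def2-SVP in the gas phase that comes to 0.2 kcal/mol. It also has a reaction energy in electronic energy between the minima at the two ends of the path at B3LYP-D3(BJ)/def2-SVP in the gas phase that comes to -0.3 kcal/mol. The step shows a reaction energy in electronic energy between the separate, relaxed molecules of the two sides at ωB97M-V/def2-TZVP//B3LYP-D3(BJ)/def2-SVP in the gas phase that comes to 3.3 kcal/mol. The blind forecast of -4.0 kcal/mol for the reaction energy in electronic energy between the separate, relaxed molecules of the two sides at ωB97M-V/def2-TZVP//B3LYP-D3(BJ)/def2-SVP in the gas phase lies 7.3 kcal/mol under the calculated value.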